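What surrounds the reacting atoms in `[c:8]1c(N(C(Cn2nc(-c3ccccc3)nn2)=O)C[CH:2]=[CH2:1])n(nc1C)C(C)C>>n1c([c:8]2[C@@H:2](CN(C(=O)Cn3nc(-c4ccccc4)nn3)c2n1C(C)C)[CH2:1])C`? C8 is the radical carbon of a pyrazole ring. One neighbour of C8 carries a methyl group, and the other carries the amide nitrogen. That nitrogen bears the allyl group, with C2 as the inner alkene carbon and C1 as the terminal methylene, and also an acyl group with a phenyltetrazole on it.

Which bonds change? C2-C8 forms, and C1-C2 turns into a single bond. The product as drawn carries its radical on C1, outside the new ring. The drawing shows an attack of an aryl radical on an allyl group that makes a five-membered ring.

What can the structures alone suggest about the barrier and the forming bond? The forecaster reasoned that an unstabilized aryl-type radical would add readily to an unactivated alkene. It expected the splayed outer bonds of a five-membered ring to make the radical carbon harder for the tether to reach. The fused pair of five-membered rings should raise the barrier further. The forecaster reasoned that freezing the rotors of the tether would add a free-energy cost. The forecaster judged that the transition state would be early, and that the forming bond would remain long. It expected the tight tether to pull that bond in slightly.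

How far has the forming bond closed? The optimised transition state has a C2-C8 distance of 2.24 Å at the saddle point, and the product has a C2-C8 separation of 1.51 Å at the product end of the path. The blind forecast of 2.22 Å for C2-C8 in the transition state proved 0.02 Å too short.

And the alkene bond? The reactant has C1-C2 at 1.32 Å at the path's start, the transition state has C1-C2 at 1.35 Å at the saddle and the product has C1-C2 measuring 1.48 Å at the product end.

How large is the barrier, and on what footing can that be answered? Here the measure is gas-phase free energy (low modes after Grimme, 298 K, 1 atm), from the path's first minimum. Behind both geometries and energies stands OrbMol v2 (a neural network potential). For this ring closure the computation gives an 8.5 kcal/mol barrier. The blind forecast of 10.5 kcal/mol for the barrier turned out 2.0 kcal/mol too high. The path started from a single initial conformer.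

What remains to be known is the balance of the step, and the calculation shows a reaction energy of -25.4 kcal/mol between the minima at either end. The potential stands in for ωB97M-V with def2-TZVPD.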